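The forecaster had the drawn structures and the list of bonds that change, and it had no number from the calculation: no energy, no length, no bond order. What can be read from the drawing alone? The reaction as drawn is `C[S:3]C1CC1.Fc1c(F)c(F)c([C:4](=[O:1])[O:7][OH:6])c(F)c1F>>C[S@:3](C1CC1)=[O:6].Fc1c(F)c(F)c([C:4]([OH:1])=[O:7])c(F)c1F`. As drawn, from left to right, this step is an oxidation of a sulfide or thiophene at sulfur by a peracid. Partner A is `C[S:3]C1CC1`, which bears S3, and partner B is `[O:1]=[C:4]([O:7][OH:6])c1c(F)c(F)c(F)c(F)c1F`, which bears O1, C4, H6, O6 and O7.

S3 carries a methyl group and a cyclopropyl ring. On partner B, C4 stands on a ring with five fluorine atoms, holds O1 as a carbonyl oxygen and is joined through O7 to O6, which bears H6. Comparing the two sides, S3-O6 forms, O6-O7 breaks, O6-H6 breaks and H6-O1 forms. H6 ends up on O1, C4-O1 drops to a single bond and O7-C4 rises to a double bond. The drawing stops there: it gives neither the height of a barrier nor the length of any bond at the saddle point.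

From these structures the forecaster reasoned that the lone pair on S3 should attack O6. It reasoned that the methyl and cyclopropyl groups would keep sulfur a good nucleophile. It thought that the five fluorine atoms would pull electron density out of the peroxide and make O6 more electrophilic. The forecaster concluded that such a pairing should give a low barrier and an early transition state. The forecaster expected O6-O7 to be stretched at the saddle point and still short of cleavage. It expected the proton to move after the heavy atoms. That should leave the forming H6-O1 bond still stretched.

What has to be known to begin with is whether the path passes through any intermediate. The path has a single stage, and its saddle point has a single imaginary frequency of 290i cm-1.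

Then the height of that saddle point. What follows is electronic energy with zero-point energy at B3LYP-D3(BJ)/def2-SVP in the gas phase wherever nothing else is named, with each barrier counted from the separated molecules. The calculation gives a barrier of 8.3 kcal/mol in electronic energy with zero-point energy above the complex of the two partners at B3LYP-D3(BJ)/def2-SVP in the gas phase. Next comes a barrier of -1.8 kcal/mol in electronic energy with zero-point energy above the separated molecules at B3LYP-D3(BJ)/def2-SVP in the gas phase. Keep basis-set superposition in mind: with a double-zeta basis, partners that sit close use each other's basis functions, so the complex and the saddle point both come out a few kcal/mol too low relative to the separated molecules. The blind forecast of 9.0 kcal/mol for the barrier in electronic energy with zero-point energy above the separated molecules at B3LYP-D3(BJ)/def2-SVP in the gas phase lies 10.8 kcal/mol over the calculated value. And what does the whole step amount to? The calculation assigns it a -33.8 kcal/mol reaction energy in electronic energy with zero-point energy between the separate, relaxed molecules of the two sides at B3LYP-D3(BJ)/def2-SVP in the gas phase.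

Now the geometry, beginning with the bond between the two peroxide oxygens: how stretched is it at the saddle point? The path begins with O6-O7 at 1.43 Å at the reactant end of the path and reaches O6-O7 at 1.74 Å at the transition state. The forecast of 1.85 Å for O6-O7 is 0.11 Å longer than the calculated value and counts as a hit.

The forming bond to the carbonyl oxygen needs the same question. The path ends with H6-O1 at 1.02 Å at the product end of the path, and the saddle point stands at H6-O1 at 1.82 Å at the transition state. The forecast of 1.45 Å for H6-O1 is 0.37 Å shorter than the calculated value.

What of the two remaining bonds? On the sulfur side the optimised structure has S3-O6 at 2.28 Å, set against S3-O6 at 1.54 Å at the product end of the path. The old bond of the proton shows O6-H6 at 1.00 Å at the reactant end of the path and O6-H6 at 0.99 Å at the transition state.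

Lengths of different bonds still leave open how far each one has come, and how much electron density has moved. Bond orders are Wiberg bond orders in the IAO basis and charges are IAO charges. Has density crossed between the molecules by the saddle point? Partner A has given up 0.36 e of charge at the transition state, and partner B has taken up 0.36 e of charge at the transition state. Sulfur appears as S3 with a charge of 0.13 e at the reactant end of the path and as S3 with a charge of 0.36 e at the transition state. The other peroxide oxygen appears as O7 with a charge of -0.15 e at the reactant end of the path and as O7 with a charge of -0.30 e at the transition state.

Which motions carry the system across the saddle point? Of the stretching of the four forming and breaking bonds in the imaginary mode, S3-O6 makes up 53%, and of the stretching of the four forming and breaking bonds in the imaginary mode, O6-O7 makes up 45%. For the two bonds to H6, of the stretching of the four forming and breaking bonds in the imaginary mode, H6-O1 makes up 3%, and of the stretching of the four forming and breaking bonds in the imaginary mode, O6-H6 makes up 0%.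

That leaves the final question: where on the path does the saddle point lie? The two bonds at the heavy atoms show an S3-O6 bond order of 0.36 at the transition state and an O6-O7 bond order of 0.59. S3-O6 has covered 30% of the way to its product bond order, and O6-O7 has covered 39% of the way to its product bond order. The two bonds to the proton show an H6-O1 bond order of 0.09 and an O6-H6 bond order of 0.77. H6-O1 has covered 8% of the way to its product bond order, and O6-H6 has covered -4% of the way to its product bond order. As for the sequence, along the path H6-O1 lags behind S3-O6, and along the path H6-O1 and O6-H6 change together. On average the four forming and breaking bonds stand at 18% of their change in bond order at the transition state. The blind forecast that the transition state would be early holds: this is an early transition state. The def2-SVP basis is too small for the bonds of oxidised sulfur. For steps of this kind the more reliable ωB97M-V/def2-TZVP puts the reaction energy about 13 kcal/mol lower than B3LYP-D3(BJ)/def2-SVP does, which would make it about -47 kcal/mol with zero-point energy for this step.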